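Let us start with what sits around the reacting atoms in `C[C:7](=[CH2:3])[CH-:6][N+:4](c1ccoc1)=[CH2:9]>>C[C:7]1=[CH:6][N:4](c2ccoc2)[CH2:9][CH2:3]1`. C7 carries a methyl group and is double-bonded to the methylene end C3. C6 has one hydrogen, bears the formal negative charge and links C7 to N4. N4 bears the formal positive charge and a furan ring, and it is double-bonded to the second methylene end, C9. We can therefore read a chain of five atoms along the left-hand structure: C3, C7, C6, N4, C9. The methyl group stands next to C3, and the furan ring stands next to C9.

The step drawn here, read from left to right, is a 1,5-electrocyclisation of a C-vinyl azomethine ylide.

On the right of the arrow, we see a ring of five atoms, and the formal charges are gone. C9-C3 forms. C6-C7 rises to a double bond. C7-C3 drops to a single bond, and N4-C9 drops to a single bond.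

That leaves us some open questions. How long is the new bond at the saddle point? How far have the drawn changes come by then? Does charge shift at the two methylene ends? How high is the climb, and where does the step end?

Let us take the length. The optimised structure has C9-C3 measuring 2.51 Å at the transition state, against C9-C3 measuring 1.55 Å at the product end of the path.

Now for how far things have moved. Charges are IAO charges and bond orders are Wiberg bond orders in the IAO basis, at B3LYP-D3(BJ)/def2-SVP. C9-C3 has made 30% of its change in bond order at the transition state. In the calculation we see C9-C3 with a bond order of 0.42. Around C7 there is C6-C7 with a bond order of 1.45 and C7-C3 with a bond order of 1.44. On the nitrogen side stands N4-C9 with a bond order of 1.26.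

What about the charges at the two ends? On the nitrogen side we find a charge of -0.34 e on C9 at the reactant end of the path, then a charge of -0.28 e on C9 at the transition state. On the methyl side we find a charge of -0.37 e on C3 at the reactant end of the path, then a charge of -0.35 e on C3 at the transition state.

Where does this saddle point lie along the path? The transition state is early, and the path runs in one stage.

We can turn to the energies now. The level is ωB97X-D/def2-TZVP//B3LYP-D3(BJ)/def2-SVP in the gas phase, the energies are given in electronic energy and a barrier is counted from the minimum at the reactant end of the path, unless something else is named. For the climb, the calculation gives an 8.7 kcal/mol barrier at ωB97X-D/def2-TZVP//B3LYP-D3(BJ)/def2-SVP in the gas phase, in electronic energy, above the minimum at the reactant end of the path. The step ends with a reaction energy of -49.0 kcal/mol at ωB97X-D/def2-TZVP//B3LYP-D3(BJ)/def2-SVP in the gas phase, in electronic energy, between the minima at the two ends of the path.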